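In the reaction as drawn, `O=C1CC[N+:3](=[CH2:7])[N-:4]1.CO/[CH:5]=[CH:8]/C>>CO[C@@H:5]1[CH2:7][N:3]2CCC(=O)[N:4]2[C@H:8]1C`, C7 is a methylene end on the positively charged N3, the negatively charged N4 stands next to the ring carbonyl, C5 bears the methoxy group and C8 bears the methyl group. The step drawn here, read from left to right, is a 1,3-dipolar cycloaddition of an azomethine imine to an alkene. Partner A is `[CH2:7]=[N+:3]1CCC(=O)[N-:4]1`, which bears N3, N4 and C7, and partner B is `C/[CH:8]=[CH:5]/OC`, which bears C5 and C8. Two bonds form, C7-C5 and N4-C8. C7-N3 drops to a single bond, and C5-C8 drops to a single bond. The shape of the transition state is exo.

From these structures alone, the forecaster expected a transition state with C7-C5 further along than N4-C8. It reasoned that a carbon end of this dipole should be the more advanced one. The forecaster reasoned that the carbonyl beside N4 would leave that nitrogen delocalized and less eager to bond. It thought that the methoxy group on C5 would lend some stabilization to the forming C7-C5 bond. C7-C5 should therefore be the shorter and more developed of the two bonds, and N4-C8 should trail it. The forecaster reasoned that C7 would be the electrophilic end and that C8 would be the nucleophilic carbon of partner B. It concluded that the two new bonds would pair the ends in a mismatched sense. The barrier was guessed from that mismatch and from a stabilized, ring-constrained partner A.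

The optimised structure has 2.12 Å for C7-C5 and 2.30 Å for N4-C8 at the transition state. The product end carries a C7-C5 distance of 1.53 Å at the product end of the path and an N4-C8 distance of 1.45 Å. The blind forecast of 2.15 Å for C7-C5 at the transition state proved 0.03 Å too long, which counts as a hit. For the nitrogen-carbon distance, the forecast of 2.35 Å for N4-C8 proved 0.05 Å too long, which counts as a hit.

How far have the bonds come? By bond order is meant the Wiberg bond order in the IAO basis, by charge the IAO charge, at B3LYP-D3(BJ)/def2-SVP. C7-C5 stands at 41% of its change in bond order at the transition state, and N4-C8 stands at 28% of its change in bond order. As for the relative progress of the two bonds, the blind forecast that C7-C5 would be further along than N4-C8 at the transition state has the numbers leaning in its favour: they put C7-C5 ahead, though not by enough on every measure for a firm call. The bonds drawn double in the partners show a C7-N3 bond order of 1.36 at the transition state and a C5-C8 bond order of 1.49. On average the two forming bonds stand at 34% of their change in bond order, and the saddle point is early. The path has a single stage, and the saddle point has a single imaginary frequency of 403i cm-1.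

For the energies, here the level is ωB97M-V/def2-TZVP//B3LYP-D3(BJ)/def2-SVP in the gas phase, energies are told in electronic energy and a barrier is measured from the complex of the two partners, save where something else is named. Between which frontier orbitals of the partners is the gap narrower? The gap from the HOMO of partner A to the LUMO of partner B at B3LYP-D3(BJ)/def2-SVP, 7.1 eV, is larger than the gap from the HOMO of partner B to the LUMO of partner A at B3LYP-D3(BJ)/def2-SVP, 4.1 eV. How high is the barrier? The calculation gives a barrier of 20.2 kcal/mol at ωB97M-V/def2-TZVP//B3LYP-D3(BJ)/def2-SVP in the gas phase, in electronic energy, above the complex of the two partners. The blind forecast of 21.0 kcal/mol for the barrier in electronic energy above the complex of the two partners at ωB97M-V/def2-TZVP//B3LYP-D3(BJ)/def2-SVP in the gas phase proved 0.8 kcal/mol too high, which counts as a hit. What does it cost to bend each partner into shape? The electronic distortion energy of partner A at B3LYP-D3(BJ)/def2-SVP in the gas phase, 14.3 kcal/mol, and that of partner B, 14.6 kcal/mol, are about the same. The 14.3 kcal/mol of electronic energy to distort partner A, the 14.6 kcal/mol of electronic energy to distort partner B and the electronic interaction energy of -21.1 kcal/mol between them add up to the barrier of 7.8 kcal/mol in electronic energy above the separated molecules at B3LYP-D3(BJ)/def2-SVP in the gas phase. The step ends at the product, with a -36.2 kcal/mol reaction energy at ωB97M-V/def2-TZVP//B3LYP-D3(BJ)/def2-SVP in the gas phase, in electronic energy, between the minima at the two ends of the path. Endo and exo go by the alkene's methyl group here, and not by its ether group.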